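The bonds that have to be made and broken are named by the atom labels of the reaction as drawn, `C1C[C:3](=[O+:4][O-:7])C1.C1CC(C[SH:1])C1>>C1CC(C[S:1][C:3]2([O:4][OH:7])CCC2)C1`. As drawn, from left to right, this step is an addition of the S-H bond of a single thiol molecule across a carbonyl oxide, computed in the gas phase. Two bonds form, C3-S1 and O7-H1, and one breaks, S1-H1. The left side holds two separate molecules. The carbonyl oxide `[O-:7][O+:4]=[C:3]1CCC1` contains a four-membered carbon ring. One member of that ring, C3, carries a double bond to O4. O4 bears a formal positive charge and is bonded to O7, a terminal oxygen with a formal negative charge. The thiol `[SH:1]CC1CCC1` contains a second four-membered carbon ring, with a methylene group attached to it. S1 stands on that methylene group and carries H1. The right side holds one molecule, `[OH:7][O:4][C:3]1([S:1]CC2CCC2)CCC1`, in which the formal charges at O4 and O7 are gone. In this product, S1 is a sulfur atom between two carbons, C3 and the methylene carbon. C3-O4 drops to a single bond. C3 has three neighbouring atoms in the carbonyl oxide and four in the product, the added one being S1. H1 is bonded to S1 on the left side and to O7 on the right side, where it ends the oxygen chain that starts at C3.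

The class is one in which two molecules become one; each reaction energy is the difference between the separate, relaxed molecules of the two sides: what the product side has, less what the reactant side has; a single level serves throughout, B3LYP-D3(BJ)/def2-SVP in the gas phase, for geometries and harmonic frequencies too; 298.15 K, every species an ideal gas at 1 atm; the entropy term means minus the temperature times the entropy of the product side less that of the reactant side, so lost entropy shows as a plus. The correction of this step is +17.7 kcal/mol: its reaction energy is -48.8 kcal/mol in electronic energy and -31.1 kcal/mol in free energy. The entropy term alone comes to +13.5 kcal/mol: the product is one molecule where two moved and turned freely, and that motion is now vibration; what is left of the correction, +4.2 kcal/mol, is zero-point energy and thermal enthalpy. For the 30,148 computed steps of whatever class in which two molecules become one, the largest with 28 non-hydrogen atoms, the corrections have +18.1 kcal/mol as their median, and four in five of them lie from +16.0 kcal/mol to +19.8 kcal/mol; where no class is known, the rule by the count of molecules serves: add 18.1 kcal/mol to the electronic reaction energy and keep a margin of 2.1 kcal/mol. That margin comes from the classes counted, most of them cycloadditions, and does not hold for every class: many steps that join two molecules add only about 15 kcal/mol. Within the class, over 92 counted steps, the correction has its median at +17.8 kcal/mol; +17.0 kcal/mol to +19.1 kcal/mol holds four of five; this step lies inside that range. On a further step of the class the estimate of the reaction energy in free energy is its electronic reaction energy plus 17.8 kcal/mol, with a margin of 1.3 kcal/mol (that range's widest reach from the median: at least four in five of the counted corrections are inside that margin); the margins told here describe the correction's spread, not the reaction energy's accuracy. This step by the count of molecules: -30.7 kcal/mol, against -31.1 kcal/mol from the calculation, a gap of 0.4 kcal/mol, inside the count's margin of 2.1 kcal/mol. The class's rule, worked likewise: -48.8 kcal/mol plus 17.8 kcal/mol gives -31.0 kcal/mol, and that lies 0.1 kcal/mol from the computed -31.1 kcal/mol, inside the class's margin of 1.3 kcal/mol; of the two the class's rule lands nearer.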